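`[H]/N=[C:9](\N)[O:8]O.C=[CH:5]C`

The ring of reacting atoms at the saddle point has four members, C5, H5, O8 and C9, in the reaction `[H]/N=[C:9](\N)[O:8]O.C=[CH:5]C>>[H]/N=[C:9](\N)[C:5](=C)C.O[OH:8]`. What changes in this step is this: a carbon-carbon bond forms, a hydrogen-oxygen bond forms, a carbon-hydrogen bond breaks and a carbon-oxygen bond breaks; the class of this step holds steps that start from two molecules, taken from a public data set and computed anew, that share one pattern of such changes with it. In the steps of one class the same bonds change and the same ones share an atom; the members have at most 10 non-hydrogen atoms. One reactant, `[H]/N=[C:9](\N)[O:8]O`, has a central carbon, C9, that bears three groups: a doubly bonded imine nitrogen carrying one hydrogen, an amino group, and a hydroperoxy group attached through O8, whose outer oxygen carries a hydrogen. The other reactant is propene, `C=[CH:5]C`. Its central carbon, C5, holds the methylene end through a double bond, the methyl group and the hydrogen H5. The two bonds that break lie in separate molecules: C5-H5 in propene, C9-O8 in the hydroperoxy compound. The two bonds that form, C5-C9 and H5-O8, each link an atom of one molecule to an atom of the other. New in `[H]/N=[C:9](\N)[C:5](=C)C` is the carbon-carbon single bond C5-C9: C9 now bears C5 where it bore O8, and C5 bears C9 where it bore H5. New in `O[OH:8]`, hydrogen peroxide, is H5-O8, with the former H5 now on O8. One level throughout, B3LYP-D3(BJ)/def2-SVP, gas phase, geometries and harmonic frequencies included; in this class two molecules meet at the saddle point; each barrier is taken from the separated molecules. The energy that vibrations keep at absolute zero, the zero-point energy, differs between starting point and saddle point: that difference is added to the electronic barrier. This step has an electronic barrier of 76.1 kcal/mol; with zero-point energy it stands at 73.1 kcal/mol: a correction of -3.0 kcal/mol. In the 71 steps counted for this class the median correction is -3.0 kcal/mol, four in five from -4.0 kcal/mol to -2.1 kcal/mol; this step's correction lies inside that range. A margin of 1.0 kcal/mol around the electronic barrier less 3.0 kcal/mol took in at least four in five of these steps: keep it for a further step. Checked on this step itself: 73.1 kcal/mol from the rule, 73.1 kcal/mol from the calculation, a distance of 0.0 kcal/mol, inside the margin. On the same geometries the more reliable ωB97M-V/def2-TZVP gives this step an electronic barrier of 84.3 kcal/mol.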